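The same two starting structures enter both paths of this case, and what differs between the paths is a name, endo or exo, and the configuration that the product carries at one carbon. The diene is the dimethylfuran `Cc1ccc(C)o1`, and the dienophile is the cyclopropyl thioaldehyde `S=CC1CC1`. With labels on the reacting atoms, the endo path is drawn as `C[c:8]1o[c:7](C)[cH:9][cH:5]1.C1CC1[CH:1]=[S:6]>>C[C@@:8]12O[C@@:7](C)([CH:9]=[CH:5]1)[S:6][C@H:1]2C1CC1`, and the exo path as `C[c:8]1o[c:7](C)[cH:9][cH:5]1.C1CC1[CH:1]=[S:6]>>C[C@@:8]12O[C@@:7](C)([CH:9]=[CH:5]1)[S:6][C@@H:1]2C1CC1`.

The drawings can be read atom by atom. In the diene, the ring oxygen stands between C7 and C8, and each of these two carbons carries a methyl group. C5 and C9 are the diene's two inner carbons, with C5 joined to C8 and C9 joined to C7. The dienophile brings C1, which bears the cyclopropyl group and a hydrogen, doubly bonded to S6. Two bonds form on either path: C8-C1 and C7-S6. C5-C9 rises to a double bond. C8-C5 drops to a single bond, C9-C7 drops to a single bond, and C1-S6 drops to a single bond. The product holds a six-membered ring of C8, C5, C9, C7, S6 and C1, with the oxygen as a bridge between C7 and C8.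

The fork appears at the end of the drawings. The endo path leads to `C[C@:8]12[CH:5]=[CH:9][C@:7](C)(O1)[S:6][C@H:1]2C1CC1` and the exo path to `C[C@:8]12[CH:5]=[CH:9][C@:7](C)(O1)[S:6][C@@H:1]2C1CC1`, two structures with opposite configurations at C1. The drawings name the bonds, and they give no energies. Three questions therefore stay open. How high is the barrier on each path? Do the two transition states differ in their bonds and charges? And do the two products differ in energy?

Each path runs to a transition state in which the reacting atoms form a ring of six atoms. The name of each path refers to the cyclopropyl group on C1, the reference group on the dienophile. Any account of how far the changing bonds have come needs a definition: by bond order is meant the Wiberg bond order in the IAO basis, by charge the IAO charge, at B3LYP-D3(BJ)/def2-SVP. On the position of the saddle point along each path, the transition state is central in both paths.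

The barriers come next, and they need a convention of their own: unless something else is named, barriers are counted from the separated molecules and given in electronic energy, in the gas phase, at ωB97M-V/def2-TZVP//B3LYP-D3(BJ)/def2-SVP. Set side by side, from the exo path to the endo path the barrier in electronic energy above the separated molecules at ωB97M-V/def2-TZVP//B3LYP-D3(BJ)/def2-SVP in the gas phase goes down by 1.3 kcal/mol, from 10.4 kcal/mol to 9.1 kcal/mol. As to the fork itself, the endo path is favoured over the exo path, of the paths computed.

The discussion can then turn to the two saddle points. The bonds that form and the four atoms that carry them are the natural place to look, C8 and C7 on the diene, C1 and S6 on the dienophile. The two paths are about the same in the share of its change in bond order that C8-C1 has made, the share of its change in bond order that C7-S6 has made, the charge on C8, the charge on C7, the charge on C1 and the charge on S6, all at the transition state.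

The two products, with their opposite configurations at C1, raise the remaining question of energy. The reaction energy in electronic energy between the separate, relaxed molecules of the two sides at ωB97M-V/def2-TZVP//B3LYP-D3(BJ)/def2-SVP in the gas phase on the exo path, -13.4 kcal/mol, and that on the endo path, -13.9 kcal/mol, are about the same.

One further pair of barriers comes from the method used for the geometries: the barrier in electronic energy above the separated molecules at B3LYP-D3(BJ)/def2-SVP in the gas phase on the endo path, 6.2 kcal/mol, is lower than that on the exo path, 7.5 kcal/mol.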